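The question is which bonds change in the step `C[C:4]1=[C:8](c2ccncc2)[CH2:7][C:6](=[O:3])[CH2:1]1>>C[C:4]([C:8](c1ccncc1)=[CH2:7])=[CH2:1].[C-:6]#[O+:3]` and how high its barrier is. The reactant `C[C:4]1=[C:8](c2ccncc2)[CH2:7][C:6](=[O:3])[CH2:1]1` is a five-membered ring ketone. Going round the ring from the carbonyl carbon, the atoms are C6, C7, C8, C4 and C1, and C1 is bonded back to C6. C6 carries the oxygen O3 as a carbonyl group and has a methylene group on each side, C7 and C1. The ring's carbon-carbon double bond joins C4 and C8, each next to one of those methylene groups: C4 is bonded to C1, and C8 to C7. C4 bears the methyl group. C8 bears the pyridine ring, attached through the ring carbon opposite the pyridine nitrogen. C1 and C7 carry hydrogens only.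

Now the other side of the arrow. `[C-:6]#[O+:3]` is carbon monoxide and holds C6 and O3; `[CH2:1]=[C:4](C)[C:8](=[CH2:7])c1ccncc1` holds every other ring carbon, with the methyl group and the pyridine ring still in place. The chain reads C1, C4, C8, C7, a diene with both substituents on its two inner carbons and a methylene end at C1 and at C7. Two bonds break, both at C6: C7-C6 breaks and C1-C6 breaks. C7-C8 rises to a double bond, and so does C4-C1. C8-C4 drops to a single bond. C6-O3 starts as the double bond of the ketone and ends as the triple bond of carbon monoxide. All of this is one step, with one saddle point between the ketone and the two products.

Each number in a solvent rests on single points at the gas-phase geometries, in electronic energy at B3LYP-D3(BJ)/def2-SVP, and is set against the gas phase; the barrier is counted from the minimum at the reactant end of the path; up to 0.5 kcal/mol counts as about the same. For the extrusion of C6 and O3 from the ring, the calculation gives a barrier of 55.9 kcal/mol in the gas phase. The bonds to the methyl group on C4 and to the pyridine ring on C8 stay as drawn on both sides. With the conductor-like model, acetonitrile raises the barrier by 2.6 kcal/mol; toluene raises it by 1.4 kcal/mol. With SMD, acetonitrile raises the barrier by 4.6 kcal/mol; toluene raises it by 3.6 kcal/mol. C1, C4, C8 and C7 stay bonded in one chain on both sides of the arrow. The two continuum models part most for toluene: SMD gives a barrier 2.2 kcal/mol higher than the conductor-like model. O3 stays bonded to C6 on both sides of the arrow. The charges are IAO charges. The labelled atoms are the ring carbons C1, C4, C6, C7 and C8 and the carbonyl oxygen O3 of the ketone as drawn; at them C7-C6 and C1-C6 break, C7-C8 and C4-C1 rise to double bonds, C8-C4 drops to a single bond, and C6-O3 becomes the triple bond of carbon monoxide. The labelled atoms bear 0.43 e less charge, whatever its sign, at the transition state than at the reactant end of the path. Take 100 steps computed alike whose labelled atoms bear over 0.10 e less charge, signs aside, at the transition state: acetonitrile in the conductor-like model lowers the barrier in 31 of them, leaves it about the same in 36 and raises it in 33; this step is among the 33 with the higher barrier; in SMD acetonitrile raises this step's barrier.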